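Bonds to make and break in `Clc1ccccc1CC[S@H+:8][SiH2-:4]>>Clc1ccccc1CC[S:8][SiH3:4]`: Si4-H8 forms, S8-H8 breaks. The step drawn here, read from left to right, is a shift of a hydrogen from sulfur to silicon in the Lewis adduct of a silylene with a single thiol molecule, the second half of the insertion into the S-H bond, computed in the gas phase.

Left side, `[SiH2-:4][SH+:8]CCc1ccccc1Cl`: one molecule, neutral overall, with two formal charges in it, plus on S8 and minus on Si4, and those two atoms are directly bonded. The thiol part of the adduct is attached at S8 through a two-carbon chain. That chain ends in a benzene ring with a chlorine on the ring carbon next to the one bearing the chain. S8 holds H8 on this side, which as drawn gives it three bonds to three different groups, and the labelled structure marks S8 as a stereocentre. Si4, the silylene part, has two hydrogens of its own and three bonds counting the one to S8; with its minus charge, that leaves a lone pair as drawn.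

Right side, `[SiH3:4][S:8]CCc1ccccc1Cl`: one neutral molecule with no formal charge on any atom. The former H8 is bonded to Si4 here, giving a silyl group with three hydrogens and four bonds at Si4. In the labelled drawing H8 has no tag of its own and is written together with the other two hydrogens on silicon. S8 has two bonds as drawn, a plain sulfide sulfur, and its stereo mark is gone.

A single level serves throughout, B3LYP-D3(BJ)/def2-SVP in the gas phase, for geometries and harmonic frequencies too; for both reaction energies the reactant side's energy is taken off the product side's: a difference between the reactant and the product, each at its lowest located minimum; in this class one molecule becomes another; free energies are for ideal gases at 298.15 K, each species at 1 atm; the entropy term of a correction is minus that temperature times the change of entropy, so a loss of entropy gives it a plus sign. The correction of this step is +1.2 kcal/mol: its reaction energy is -42.5 kcal/mol in electronic energy and -41.3 kcal/mol in free energy. +0.7 kcal/mol is the entropy term by itself: with the count of molecules unchanged, translation carries over and rotation nearly so; zero-point energy and thermal enthalpy make up the other +0.5 kcal/mol of the correction. For the 17,607 computed steps of whatever class in which one molecule becomes another, the largest with 26 non-hydrogen atoms, the median of the corrections is +0.1 kcal/mol and four in five fall between -1.6 kcal/mol and +3.1 kcal/mol; a step of an unknown class can go by the rule by the count of molecules: its electronic reaction energy alone, with a margin of 3.0 kcal/mol. The 141 steps counted for this class have their median correction at +1.3 kcal/mol, and four in five of the corrections lie between +0.5 kcal/mol and +2.2 kcal/mol; this step's own correction lies inside that range. The class's own rule puts the reaction energy in free energy of a further step of the class at its electronic reaction energy plus 1.3 kcal/mol, margin 0.9 kcal/mol (how far that range reaches from its median: at least four in five of the counted steps stay within that margin); neither margin says how accurate a reaction energy is at this level: each measures the spread of the correction; 0.9 kcal/mol on a median correction of 1.3 kcal/mol: more than half: what the class adds for a further step is the direction of the correction more than a number. This step by the count of molecules: -42.5 kcal/mol unchanged, against -41.3 kcal/mol from the calculation, a gap of 1.2 kcal/mol, inside the count's margin of 3.0 kcal/mol. By the class's rule the estimate is -42.5 kcal/mol plus 1.3 kcal/mol, or -41.2 kcal/mol: a gap of 0.1 kcal/mol to the computed -41.3 kcal/mol, inside that rule's margin of 0.9 kcal/mol; here the class's rule comes nearer.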